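`C/[CH:7]=[N+:6](/C)[O-:4].CC(=O)[C:8](C)=[CH2:5]`

The bonds to be made are C7-C5 and O4-C8, and the reaction as drawn is `C/[CH:7]=[N+:6](/C)[O-:4].CC(=O)[C:8](C)=[CH2:5]>>CC(=O)[C@:8]1(C)[O:4][N:6](C)[C@@H:7](C)[CH2:5]1`. C7-N6 drops to a single bond, and C5-C8 drops to a single bond. The step drawn here, read from left to right, is a 1,3-dipolar cycloaddition of a nitrone to an alkene.

One reactant is `C/[CH:7]=[N+:6](/C)[O-:4]`. C7 carries a methyl group and a hydrogen and is doubly bonded to N6. N6 bears a methyl group and a positive formal charge, and O4 bears the negative one. The other reactant is `CC(=O)[C:8](C)=[CH2:5]`. C5 is a methylene end, and C8 carries a methyl group and an acetyl group.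

In the product `CC(=O)[C@:8]1(C)[O:4][N:6](C)[C@@H:7](C)[CH2:5]1`, O4, N6, C7, C5 and C8 form a five-membered ring. O4 is bonded to both N6 and C8, and C5 lies between C7 and C8. C7-C5 joins carbon to carbon, and O4-C8 joins oxygen to carbon. N6 and O4 carry no formal charge in the product. The transition state in the calculation is endo, with the acetyl carbonyl group s-cis to the reacting C5-C8 double bond, and its reacting atoms form a ring of five atoms.

The path can now be followed from the reactant end. Unless something else is named, an energy here is an electronic energy at B3LYP-D3(BJ)/def2-SVP in the gas phase and a barrier is counted from the complex of the two partners. The bond orders are of Wiberg's kind, in the IAO basis and the charges are IAO charges. Take the pairs of atoms that have to meet, C7 with C5 and O4 with C8: at 1% of the stretch of the path in which the bonds change, the electronic energy at B3LYP-D3(BJ)/def2-SVP in the gas phase is 4.3 kcal/mol above the complex of the two partners, with C7-C5 at 2.70 Å (bond order 0.07), O4-C8 at 2.60 Å (0.04).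

How high is the transition state? Computed, the climb comes out as a barrier of 13.3 kcal/mol above the complex of the two partners, in electronic energy at B3LYP-D3(BJ)/def2-SVP in the gas phase. Beside it stands a barrier of 18.0 kcal/mol above the complex of the two partners, in electronic energy at ωB97M-V/def2-TZVP//B3LYP-D3(BJ)/def2-SVP in the gas phase.

Where on the way does the transition state lie? 43% of the stretch of the path in which the bonds change lies before the transition state.

How far have the two forming bonds come there? The two forming bonds have made 37% of their change in bond order at the transition state, on average: by that measure (under 40% early, over 60% late) it is early; where it lies on the way, in per cent of the stretch, is another measure.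

Which of C7-C5 and O4-C8 has come further at that point? At the transition state, C7-C5 is further along than O4-C8.

Do C7-C5 and O4-C8 change together or one after the other? Along the path C7-C5 changes before O4-C8. C7-C5 has made half of its change by 43% of the stretch of the path in which the bonds change, and O4-C8 has made half of its change by 67% of that stretch. The path has a single stage.

Return once more to C7-C5 and O4-C8, the two bonds of the new ring: at 97% of the stretch of the path in which the bonds change, the electronic energy at B3LYP-D3(BJ)/def2-SVP in the gas phase is 9.4 kcal/mol below the complex of the two partners, with C7-C5 at 1.56 Å (bond order 0.95), O4-C8 at 1.59 Å (0.80). At 97% of that stretch the path is not yet at its end: the energy there lies 7.5 kcal/mol above the minimum at the product end of the path. For the whole step the calculation gives a -16.9 kcal/mol reaction energy between the minima at the two ends of the path, in electronic energy at B3LYP-D3(BJ)/def2-SVP in the gas phase.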